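On the board we have `F/[CH:2]=[CH:6]/[CH:8]=[CH2:3].C/[CH:7]=[CH:5]/C=O>>C[C@H:7]1[C@H:2](F)[CH:6]=[CH:8][CH2:3][C@@H:5]1C=O`. Fluorine sits on C2, at one end of the chain C2, C6, C8, C3, and the other end, C3, is a bare methylene. On the second molecule a methyl group sits on C7 and a formyl group sits on C5, and these two carbons are the alkene carbons. The step drawn here, read from left to right, is a Diels-Alder reaction. We draw C3-C5 and C2-C7 as the new bonds, and a ring of six atoms closes. C5-C7 drops to a single bond, C6-C2 and C3-C8 drop to single bonds, and C8-C6 rises to a double bond. The transition state we are looking at is endo, with the formyl group as the reference group, and that group is s-cis.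

How high should this sit, judging from the drawing alone? The forecaster reasoned that fluorine on C2 would help only slightly. It reasoned that the formyl group would favour C3 bonding to C7, and that the pairing as drawn would be the less favourable one. The forecaster thought the methyl group on C7 would slow the alkene further. It concluded that the barrier should sit a little above that of the unsubstituted pair. It judged that trading two pi bonds for two single bonds should be strongly downhill, and that three adjacent substituents on saturated ring carbons would erode some of that gain.

To put numbers on this, we agree on a convention: unless the sentence names something else, read every energy as electronic energy at ωB97M-V/def2-TZVP on geometries from B3LYP-D3(BJ)/def2-SVP in the gas phase and every barrier as measured from the separated molecules. The saddle point then stands at a barrier of 19.1 kcal/mol above the separated molecules, in electronic energy at ωB97M-V/def2-TZVP//B3LYP-D3(BJ)/def2-SVP in the gas phase. The blind forecast of 21.0 kcal/mol for the barrier in electronic energy above the separated molecules at ωB97M-V/def2-TZVP//B3LYP-D3(BJ)/def2-SVP in the gas phase came out 1.9 kcal/mol too high, which counts as a hit.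

Now we walk through the kinds of energy. With zero-point energy included, we write a barrier of 21.3 kcal/mol above the separated molecules, in electronic energy with zero-point energy at ωB97M-V/def2-TZVP//B3LYP-D3(BJ)/def2-SVP in the gas phase. The enthalpy of activation is the heat content of the saddle point minus that of the starting molecules, vibrations included. On the board that is a barrier of 20.1 kcal/mol above the separated molecules, in enthalpy at ωB97M-V/def2-TZVP//B3LYP-D3(BJ)/def2-SVP in the gas phase. Free energy with harmonic modes brings a barrier of 34.8 kcal/mol above the separated molecules, in free energy (harmonic, 1 atm) at ωB97M-V/def2-TZVP//B3LYP-D3(BJ)/def2-SVP in the gas phase. Treating the low modes after Grimme, we get a barrier of 35.1 kcal/mol above the separated molecules, in free energy (low modes after Grimme, 1 atm) at ωB97M-V/def2-TZVP//B3LYP-D3(BJ)/def2-SVP in the gas phase. Switching the standard state, we note a barrier of 32.9 kcal/mol above the separated molecules, in free energy (harmonic, 1 M) at ωB97M-V/def2-TZVP//B3LYP-D3(BJ)/def2-SVP in the gas phase. The low modes after Grimme in that same state give a barrier of 33.2 kcal/mol above the separated molecules, in free energy (low modes after Grimme, 1 M) at ωB97M-V/def2-TZVP//B3LYP-D3(BJ)/def2-SVP in the gas phase.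

All of these start from the separated molecules. The other zero is the complex of the two partners, the minimum at the reactant end of the path. From there we write a barrier of 19.7 kcal/mol above the complex of the two partners, in electronic energy at ωB97M-V/def2-TZVP//B3LYP-D3(BJ)/def2-SVP in the gas phase. In enthalpy the same count gives a barrier of 19.4 kcal/mol above the complex of the two partners, in enthalpy at ωB97M-V/def2-TZVP//B3LYP-D3(BJ)/def2-SVP in the gas phase. With the low modes after Grimme we have a barrier of 23.6 kcal/mol above the complex of the two partners, in free energy (low modes after Grimme, 1 atm) at ωB97M-V/def2-TZVP//B3LYP-D3(BJ)/def2-SVP in the gas phase.

The gap between the two zeros can also be read at a second level. Counted from the complex of the two partners the barrier in electronic energy at B3LYP-D3(BJ)/def2-SVP in the gas phase is 2.2 kcal/mol higher than counted from the separated molecules. One caution: in a basis of this size each partner borrows the other's basis functions once the two are close, which lowers the complex and the transition state by a few kcal/mol against the separated molecules (basis-set superposition).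

Now to where the step leads. The path has a reaction energy that comes to -38.9 kcal/mol between the minima at the two ends of the path, in electronic energy at ωB97M-V/def2-TZVP//B3LYP-D3(BJ)/def2-SVP in the gas phase. The same path has a reaction energy that comes to -34.9 kcal/mol between the minima at the two ends of the path, in electronic energy at B3LYP-D3(BJ)/def2-SVP in the gas phase. The two sides have a reaction energy that comes to -44.0 kcal/mol between the separate, relaxed molecules of the two sides, in electronic energy at ωB97M-V/def2-TZVP//B3LYP-D3(BJ)/def2-SVP in the gas phase. The blind forecast of -36.0 kcal/mol for the reaction energy in electronic energy between the separate, relaxed molecules of the two sides at ωB97M-V/def2-TZVP//B3LYP-D3(BJ)/def2-SVP in the gas phase came out 8.0 kcal/mol too high.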